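In `Cl[C:3]#[N+:7][N-:6]c1ccccc1.COC(=O)[C:9]#[N:8]>>COC(=O)[c:9]1[n:6](-c2ccccc2)[n:7][c:3](Cl)[n:8]1` two bonds have to be made, C3-N8 and N6-C9, each joining an end of one molecule to an end of the other, and no bond has to be broken outright. The first molecule is an open chain of three atoms: C3 is triple-bonded to N7, and N7 is singly bonded to N6. N7 carries a formal positive charge and N6 a formal negative charge. At one end of the chain, C3 bears a chlorine atom; at the other end, N6 bears a phenyl ring. The second molecule is a methyl ester with a cyano group on its carbonyl carbon. C9 is the carbon of that cyano group, triple-bonded to N8, and it stands directly next to the ester carbonyl. N8 is a terminal nitrogen and bears no substituent. As the two molecules join, the triple bonds C3-N7 and N8-C9 each drop to a double bond in the drawn product. New in the product is a five-membered ring of two carbons and three nitrogens, in which N8 bridges C3 and C9, and N6 now carries three substituents: N7, C9 and the phenyl ring.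

A card (the numbers of one class's reactions, counted together) of this reaction's class rests on 55 reactions that we have computed ourselves; each is, as drawn, a 1,3-dipolar cycloaddition of a nitrile imine to a nitrile; they all pair a nitrile imine with a nitrile whose cyano group stands on a saturated carbon or an aromatic ring, a cyanoformate ester, a carbamoyl cyanide, a sulfonyl cyanide, or an N,N-disubstituted cyanamide. Measured from the separated molecules, every barrier here is an electronic energy at ωB97M-V/def2-TZVP//B3LYP-D3(BJ)/def2-SVP in the gas phase. From 2.1 kcal/mol to 8.5 kcal/mol run the middle eight tenths of the card's barriers; the median of all is 5.7 kcal/mol. With each member left out in turn, the median of the others misses its barrier by 2.3 kcal/mol on the mean and comes within two kcal/mol for 47% of them. This reaction's own estimate, made without it, is 5.8 kcal/mol. 2.8 kcal/mol is the barrier from this reaction's own calculation. Among the card's barriers this one lies inside the span that holds eight of ten. 3.0 kcal/mol too high: so the estimate came out, a miss larger than the card's mean error of 2.3 kcal/mol. At the saddle point, the card has C3-N8 between 1.96 Å and 2.38 Å in eight of ten reactions and estimates 2.11 Å; calculated: 2.13 Å; the card has N6-C9 between 2.14 Å and 2.70 Å in eight of ten reactions and estimates 2.34 Å; calculated: 2.34 Å. N6-C9 is the longer of the two forming bonds in the card's estimate and in the calculation alike.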